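`CS(=O)(=O)[C:6]([CH:3]=[CH2:2])=[CH2:1].N#C/[CH:5]=[CH:7]\C#N`

Two new carbon-carbon bonds have to be made, C2-C5 and C1-C7, and the reaction that makes them is drawn as `CS(=O)(=O)[C:6]([CH:3]=[CH2:2])=[CH2:1].N#C/[CH:5]=[CH:7]\C#N>>CS(=O)(=O)[C:6]1=[CH:3][CH2:2][C@H:5](C#N)[C@H:7](C#N)[CH2:1]1`. As drawn, from left to right, this step is a Diels-Alder reaction.

Look at the two partners as a synthetic chemist would. One is a diene whose four carbons run C1, C6, C3, C2 along the chain. C1 and C2 are its methylene ends, each with two hydrogens. C3 carries one hydrogen. C6 carries a methylsulfonyl group, attached through sulfur, and that sulfur also bears two oxygens and a methyl group. As drawn, the double bonds of this diene are C2-C3 and C6-C1, and a single bond joins C3 to C6.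

The other partner is a small alkene, with its double bond at C5-C7. Each of these two carbons has one hydrogen and one cyano group, and the two cyano groups stand on the same side of the double bond as drawn.

The new bonds pair the ends of the diene with the alkene carbons: C2 goes to C5, and C1 goes to C7. C2-C3 drops to a single bond, C6-C1 drops to a single bond, and C5-C7 drops to a single bond. C3-C6 rises to a double bond.

The product is a six-membered carbon ring whose one double bond lies at C3-C6. The methylsulfonyl group stays on C6, C1 and C2 are now ring methylene groups, and C5 and C7 are neighbouring stereocentres, each bearing a cyano group and a hydrogen. In the calculation the reacting atoms form a ring of six atoms at the saddle point, and that transition state is endo.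

Both barriers are electronic energies in the gas phase, counted from the separated molecules, on geometries from B3LYP-D3(BJ)/def2-SVP. At M06-2X/def2-TZVP this step's barrier is 15.1 kcal/mol, at ωB97M-V/def2-TZVP 15.5 kcal/mol: a move by +0.4 kcal/mol. The 3,831 steps of its class computed alike show +0.7 kcal/mol in the median for that change, eight of ten between -0.2 kcal/mol and +1.2 kcal/mol: this step lies inside that span. A next step of this class computed alike: its barrier at M06-2X/def2-TZVP plus the class's median, give or take 0.9 kcal/mol, is what to expect at ωB97M-V/def2-TZVP: it held in eight of ten or more of these steps. For this step the sum is 15.8 kcal/mol and the barrier at ωB97M-V/def2-TZVP 15.5 kcal/mol: 0.3 kcal/mol apart, within the allowance.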